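Two new bonds have to be made in `CCC[C:9]#[N+:5][S-:2].c1cc([CH:7]=[CH2:8])co1>>CCC[C:9]1=[N:5][S:2][CH2:8][C@@H:7]1c1ccoc1`: C9-C7 and S2-C8. Nothing is drawn as broken outright: C9-N5 drops from a triple to a double bond, and C7-C8 drops to a single bond. As drawn, from left to right, this step is a 1,3-dipolar cycloaddition of a nitrile sulfide to an alkene.

In the nitrile sulfide `CCC[C:9]#[N+:5][S-:2]`, a propyl chain stands on C9, C9 is joined to N5, and N5 carries S2; the drawn formal charges are plus on N5 and minus on S2. The alkene `[CH2:8]=[CH:7]c1ccoc1` carries a furan ring at one carbon: C7 is the alkene carbon bonded to that ring, and C8 is the terminal methylene end. The chain of C9, N5 and S2 takes up the alkene at its two termini, C9 binding C7 and S2 binding C8. Read from the labels, the new ring runs from C9 through N5, S2, C8 and C7 and back to C9. The drawn product `CCC[C:9]1=[N:5][S:2][CH2:8][C@@H:7]1c1ccoc1` holds two five-membered rings, the furan ring and the new one. In it the propyl chain remains on C9, the furan ring remains on C7, and the formal charges are gone.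

The structures alone leave open the place of the transition state on the path, the height of the barrier and the course of the two new bonds. Throughout, barriers are counted from the complex of the two partners; unless something else is named they are given in electronic energy, in the gas phase, at B3LYP-D3(BJ)/def2-SVP. Likewise, by bond order is meant the Wiberg bond order in the IAO basis, by charge the IAO charge.

The two bonds to look at are C9-C7 and S2-C8: at 25% of the stretch of the path in which the bonds change the electronic energy at B3LYP-D3(BJ)/def2-SVP in the gas phase is 10.9 kcal/mol above the complex of the two partners, with C9-C7 at 2.47 Å (bond order 0.11), S2-C8 at 2.77 Å (0.16).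

Where does the transition state lie? The transition state lies at 43% of the stretch of the path in which the bonds change. Judged by how far the bond changes have come, the transition state is early.

How high does the path climb? The calculation finds a barrier of 13.4 kcal/mol in electronic energy above the complex of the two partners at B3LYP-D3(BJ)/def2-SVP in the gas phase. Beside it stands a barrier of 16.1 kcal/mol in electronic energy above the complex of the two partners at ωB97M-V/def2-TZVP//B3LYP-D3(BJ)/def2-SVP in the gas phase.

Do the two new bonds change together, or one after the other? S2-C8 and C9-C7 are about equally far along at the transition state. Taken bond by bond, C9-C7 is half changed at 56% of the stretch of the path in which the bonds change, and S2-C8 is half changed at 55% of that stretch.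

How many stages does the path have? The path has a single stage.

The atoms to read next are again C9, C7, S2 and C8: at 97% of the stretch of the path in which the bonds change the electronic energy at B3LYP-D3(BJ)/def2-SVP in the gas phase is 19.9 kcal/mol below the complex of the two partners, with C9-C7 at 1.60 Å (bond order 0.91), S2-C8 at 2.09 Å (0.89). The point at 97% of that stretch is not the path's end: its energy stands 10.4 kcal/mol above the minimum at the product end of the path. The step has a reaction energy in electronic energy between the minima at the two ends of the path at B3LYP-D3(BJ)/def2-SVP in the gas phase that comes to -30.3 kcal/mol. B3LYP-D3(BJ)/def2-SVP puts this step's reaction energy too high: on the same geometries ωB97M-V/def2-TZVP gives -39.5 kcal/mol.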